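`C[c:8]1[cH:4]o[c:6](O)[cH:7]1`

Three atoms carry this reaction: C4, C6 and the ring oxygen that sits between them. In the starting material, `C[c:8]1[cH:4]o[c:6](O)[cH:7]1`, that oxygen already holds both carbons, as it does in any furan. C4 bears a hydrogen, and C6 bears the hydroxyl group. What is absent is a direct link from one carbon to the other. In the product, `C[C:8]1=[CH:7][C:6]2(O)O[CH:4]21`, that link is there, so the three atoms have become an epoxide.

The other two ring carbons take part as well. C7 is the carbon next to C6, and C8 is the one with the methyl group, next to C4. Once C6-C4 forms, these four carbons make up a ring of their own, and the product is a cyclobutene that shares the C6-C4 edge with the epoxide. The double bonds have to be redrawn to allow for this. C6-C7 drops to a single bond, C8-C4 drops to a single bond, and C8-C7 rises to a double bond. Only one bond is made and none is cut; the whole reaction is `C[c:8]1[cH:4]o[c:6](O)[cH:7]1>>C[C:8]1=[CH:7][C:6]2(O)O[CH:4]21`.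

That leaves some plain questions for a chemist who wants to know what this isomerisation costs. How high is the barrier? Where along the closing of C6-C4 does the top lie? Does the molecule pause anywhere on the way?

Some conventions come before any number. For the energies, barriers are counted from the minimum at the reactant end of the path; unless something else is named they are given in electronic energy, in the gas phase, at B3LYP-D3(BJ)/def2-SVP. For the bonding, the charges are IAO charges and the bond orders are of Wiberg's kind, in the IAO basis.

The thing to watch is the gap between C4 and C6 across the ring, and I start at the reactant end of the bond-changing stretch. The calculation finds that at 5% of the stretch of the path in which the bonds change the electronic energy at B3LYP-D3(BJ)/def2-SVP in the gas phase is 88.7 kcal/mol above the minimum at the reactant end of the path, with C6-C4 at 2.05 Å (bond order 0.18).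

Where is the top? On this path the transition state comes at 35% of the stretch of the path in which the bonds change. For comparison, C6-C4 is half changed at 41% of that stretch. Overall, judged by how far the bond changes have come, the transition state is central. At the summit the furan has to pay a barrier in electronic energy above the minimum at the reactant end of the path at B3LYP-D3(BJ)/def2-SVP in the gas phase that comes to 92.3 kcal/mol. A single-point energy on the same geometry returns a barrier in electronic energy above the minimum at the reactant end of the path at ωB97M-V/def2-TZVP//B3LYP-D3(BJ)/def2-SVP in the gas phase that comes to 89.0 kcal/mol.

As for a pause on the way, the path has a single stage.

What remains is the product side. There the same carbon-carbon distance is again the thing to look at, now as the shared edge of the two small rings, and with it the energy of the bicyclic skeleton. Close to the product end of the path, at 97% of the stretch of the path in which the bonds change the electronic energy at B3LYP-D3(BJ)/def2-SVP in the gas phase is 74.5 kcal/mol above the minimum at the reactant end of the path, with C6-C4 at 1.51 Å (bond order 0.89).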